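`C[Si](C)(C)C[CH2:5][C:3][N:2](C)C`

H5-C3 has to form. H5-C5 has to break. Those are the two bonds on my list, and I commit to them now. The step as drawn is `C[Si](C)(C)C[CH2:5][C:3][N:2](C)C>>C[Si](C)(C)C/[CH:5]=[CH:3]/[N:2](C)C`. As drawn, from left to right, this step is a 1,2-shift of hydrogen in a singlet carbene.

I read the left side now. I take C3 next. It is bonded to two neighbours only, N2 and C5. N2 carries two methyl groups as well as C3. C5 has four neighbours: C3, H5, a second hydrogen and a methylene group. That methylene group leads on to silicon, and the silicon carries three methyl groups. So the trimethylsilyl group stands one carbon away from C5.

Now the right side. The former H5 is bonded to C3. C3 has three neighbours there: the former H5, N2 and C5. Counting the double bond, that makes four bonds on C3, against two on the left. C5 keeps its second hydrogen and its methylene group. C5-C3 rises to a double bond. The silicon end is drawn alike on both sides. The two methyl groups on N2 are drawn alike too. So one hydrogen moves between two neighbouring carbons, and the heavy atoms keep their connections.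

That is all I can read from the drawings. The rest needs numbers, and I fix my terms for them. Barriers are counted from the minimum at the reactant end of the path; unless something else is named they are given in electronic energy, in the gas phase, at B3LYP-D3(BJ)/def2-SVP. By bond order is meant the Wiberg bond order in the IAO basis.

I step onto the path and look at H5, with its bonds to C5 and C3. At 11% of the stretch of the path in which the bonds change the electronic energy at B3LYP-D3(BJ)/def2-SVP in the gas phase is 9.2 kcal/mol above the minimum at the reactant end of the path, with H5-C3 at 1.73 Å (bond order 0.08), H5-C5 at 1.13 Å (0.83).

Next I want the top of the climb. Where does the transition state lie? The transition state comes at 57% of the stretch of the path in which the bonds change. How high is that saddle point? In the calculation the climb comes out as a barrier of 28.1 kcal/mol in electronic energy above the minimum at the reactant end of the path at B3LYP-D3(BJ)/def2-SVP in the gas phase. Beside it stands a barrier of 30.0 kcal/mol in electronic energy above the minimum at the reactant end of the path at ωB97M-V/def2-TZVP//B3LYP-D3(BJ)/def2-SVP in the gas phase. How far have the bond changes come there? Judged by how far the bond changes have come at the transition state, 54% on average (under 40% early, over 60% late), the transition state is central; the per cent of the stretch says where it lies on the way, which is another measure. The path runs in one stage.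

Now the other side of the saddle point. I look at H5-C3 and H5-C5. At 96% of the stretch of the path in which the bonds change the electronic energy at B3LYP-D3(BJ)/def2-SVP in the gas phase is 4.8 kcal/mol above the minimum at the reactant end of the path, with H5-C3 at 1.13 Å (bond order 0.88), H5-C5 at 1.77 Å (0.05). The point at 96% of that stretch is not the path's end: its energy stands 38.1 kcal/mol above the minimum at the product end of the path. The step has a reaction energy in electronic energy between the minima at the two ends of the path at B3LYP-D3(BJ)/def2-SVP in the gas phase that comes to -33.3 kcal/mol.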